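In `Cl[C:7]#[N+:1][N-:4]c1ccccc1.C1CC1[C:5]#[CH:2]>>Cl[c:7]1[n:1][n:4](-c2ccccc2)[cH:2][c:5]1C1CC1`, a chlorine sits on C7 and a phenyl ring on N4, the two ends of the chain of C7, N1 and N4, while a cyclopropyl group sits on C5 and a hydrogen on C2 of the alkyne. Two new bonds, C7-C5 and N4-C2, close the five-membered ring of the product, which keeps both the chlorine and the cyclopropyl group.

As drawn, from left to right, this step is a 1,3-dipolar cycloaddition of a nitrile imine to an alkyne.

The forecaster reasoned that this dipole was reactive and high in energy, and that an alkyne was a decent but not superb partner for it. From these two points the forecaster expected a moderate barrier. The forecaster also expected a strongly exothermic step, given the new pyrazole ring, the exchange of two pi bonds for two sigma bonds and the relief of the dipole's formal charge separation.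

For the height of the climb, unless something else is named, barriers are counted from the separated molecules and given in electronic energy, in the gas phase, at ωB97M-V/def2-TZVP//B3LYP-D3(BJ)/def2-SVP. The calculation gives a 6.0 kcal/mol barrier above the separated molecules, in electronic energy at ωB97M-V/def2-TZVP//B3LYP-D3(BJ)/def2-SVP in the gas phase. The blind forecast of 12.0 kcal/mol for the barrier in electronic energy above the separated molecules at ωB97M-V/def2-TZVP//B3LYP-D3(BJ)/def2-SVP in the gas phase proved 6.0 kcal/mol too high.

The same saddle point can be quoted in other kinds of energy. Zero-point energy enters with a 6.5 kcal/mol barrier above the separated molecules, in electronic energy with zero-point energy at ωB97M-V/def2-TZVP//B3LYP-D3(BJ)/def2-SVP in the gas phase. Enthalpy brings a 6.4 kcal/mol barrier above the separated molecules, in enthalpy at ωB97M-V/def2-TZVP//B3LYP-D3(BJ)/def2-SVP in the gas phase. Free energy then comes to an 18.0 kcal/mol barrier above the separated molecules, in free energy (harmonic, 1 atm) at ωB97M-V/def2-TZVP//B3LYP-D3(BJ)/def2-SVP in the gas phase.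

The treatment of low modes after Grimme places each vibration's entropy between that of a harmonic oscillator and that of a free rotor, closer to the rotor the softer the vibration, while zero-point energy and enthalpy stay harmonic. This treatment yields a 19.5 kcal/mol barrier above the separated molecules, in free energy (low modes after Grimme, 1 atm) at ωB97M-V/def2-TZVP//B3LYP-D3(BJ)/def2-SVP in the gas phase. A change of standard state gives a 16.1 kcal/mol barrier above the separated molecules, in free energy (harmonic, 1 M) at ωB97M-V/def2-TZVP//B3LYP-D3(BJ)/def2-SVP in the gas phase. Applied with the low modes after Grimme, the same change gives a 17.6 kcal/mol barrier above the separated molecules, in free energy (low modes after Grimme, 1 M) at ωB97M-V/def2-TZVP//B3LYP-D3(BJ)/def2-SVP in the gas phase.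

The level of theory is the next thing to vary. One set of structures, the saddle point and the minima on both sides as optimised at B3LYP-D3(BJ)/def2-SVP, gives a barrier in electronic energy above the separated molecules in the gas phase of 2.2 kcal/mol at B3LYP-D3(BJ)/def2-SVP, 4.5 kcal/mol at B3LYP-D3(BJ)/def2-TZVP, 4.0 kcal/mol at PBE0-D3(BJ)/def2-TZVP, 5.3 kcal/mol at ωB97X-D/def2-SVP and 6.0 kcal/mol at ωB97M-V/def2-TZVP. Each of these can be read against the level of the geometry. Set against B3LYP-D3(BJ)/def2-SVP, B3LYP-D3(BJ)/def2-TZVP//B3LYP-D3(BJ)/def2-SVP raises the barrier, counted from the separated molecules, by 2.3 kcal/mol; both barriers are in electronic energy in the gas phase. The second comparison runs in the same form: set against B3LYP-D3(BJ)/def2-SVP, PBE0-D3(BJ)/def2-TZVP//B3LYP-D3(BJ)/def2-SVP raises the barrier, counted from the separated molecules, by 1.8 kcal/mol; both barriers are in electronic energy in the gas phase. In the third, set against B3LYP-D3(BJ)/def2-SVP, ωB97X-D/def2-SVP//B3LYP-D3(BJ)/def2-SVP raises the barrier, counted from the separated molecules, by 3.1 kcal/mol; both barriers are in electronic energy in the gas phase.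

Continuum solvent comes at the end of this survey. Going from the gas phase to a conductor-like polarizable continuum model of acetonitrile at B3LYP-D3(BJ)/def2-SVP, in electronic energy, raises the barrier, counted from the separated molecules, by 1.6 kcal/mol. With the second model of that solvent, going from the gas phase to the SMD (solvation model based on density) continuum model of acetonitrile at B3LYP-D3(BJ)/def2-SVP, in electronic energy, raises the barrier, counted from the separated molecules, by 1.2 kcal/mol. The other medium is toluene: going from the gas phase to a conductor-like polarizable continuum model of toluene at B3LYP-D3(BJ)/def2-SVP, in electronic energy, moves the barrier, counted from the separated molecules, by 0.9 kcal/mol: the two values count as about the same. With its second model, going from the gas phase to the SMD (solvation model based on density) continuum model of toluene at B3LYP-D3(BJ)/def2-SVP, in electronic energy, moves the barrier, counted from the separated molecules, by 0.7 kcal/mol: the two values count as about the same.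

The step leads to the ring of the product. The path ends at a reaction energy of -111.9 kcal/mol between the minima at the two ends of the path, in electronic energy at ωB97M-V/def2-TZVP//B3LYP-D3(BJ)/def2-SVP in the gas phase. The geometry's own level gives a reaction energy of -107.3 kcal/mol between the minima at the two ends of the path, in electronic energy at B3LYP-D3(BJ)/def2-SVP in the gas phase. The calculation also yields a reaction energy of -115.4 kcal/mol between the separate, relaxed molecules of the two sides, in electronic energy at ωB97M-V/def2-TZVP//B3LYP-D3(BJ)/def2-SVP in the gas phase. The blind forecast of -82.0 kcal/mol for the reaction energy in electronic energy between the separate, relaxed molecules of the two sides at ωB97M-V/def2-TZVP//B3LYP-D3(BJ)/def2-SVP in the gas phase proved 33.4 kcal/mol too high.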